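`F/[CH:7]=[CH:8]/[CH2:6][SiH3:9]`

What stays the same in both reactions is the chain that carries the silicon: C6 bears Si9, C6 is bonded to C8, and C8 is double-bonded to C7, in the fluoro member `F/[CH:7]=[CH:8]/[CH2:6][SiH3:9]>>F[C@H:7]([CH:8]=[CH2:6])[SiH3:9]` and in the 4-(trifluoromethyl)phenyl member `FC(F)(F)c1ccc(/[CH:7]=[CH:8]/[CH2:6][SiH3:9])cc1>>FC(F)(F)c1ccc([C@@H:7]([CH:8]=[CH2:6])[SiH3:9])cc1`. The same four bonds change in each. Si9-C7 forms, Si9-C6 breaks, C6-C8 rises to a double bond and C8-C7 drops to a single bond. The silyl group has moved from one end of the three-carbon chain to the other.

One thing differs: the group on C7, a fluorine atom in one reaction and a 4-(trifluoromethyl)phenyl ring in the other. That group sits directly on an atom that gains a bond. Nothing can be taken for granted from this alone, and three things have to be known. What happens to the barrier? What happens to the two bonds to silicon at the transition state? And where does charge sit on the reacting atoms there?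

The barrier comes first. To fix the terms, unless something else is named, an energy here is an electronic energy at ωB97M-V/def2-TZVP on geometries from B3LYP-D3(BJ)/def2-SVP in the gas phase, and a barrier is counted from the reactant at its lowest located minimum. In the calculation, going from the 4-(trifluoromethyl)phenyl member to the fluoro member raises the barrier in electronic energy above the reactant at its lowest located minimum at ωB97M-V/def2-TZVP//B3LYP-D3(BJ)/def2-SVP in the gas phase by 6.6 kcal/mol, from 46.8 kcal/mol to 53.4 kcal/mol.

A barrier is one number, and the structures at the top of each path still have to be inspected one bond at a time. For the quantities ahead, charges are IAO charges and bond orders are Wiberg bond orders in the IAO basis, at B3LYP-D3(BJ)/def2-SVP. The changed group sits on C7. The bond to look at is then the one forming there. How long is Si9-C7 in each transition state? Si9-C7 at the transition state of the 4-(trifluoromethyl)phenyl member, 2.35 Å, is longer than that bond at the transition state of the fluoro member, 2.29 Å. And the bond breaking at the other end of the chain, Si9-C6? Si9-C6 at the transition state of the 4-(trifluoromethyl)phenyl member, 2.43 Å, is longer than that bond at the transition state of the fluoro member, 2.34 Å. Which of the two bonds has come further in each member? Member by member, at the transition state of the 4-(trifluoromethyl)phenyl member, Si9-C7 is less advanced than Si9-C6, and at the transition state of the fluoro member, Si9-C7 is less advanced than Si9-C6. Where on the path do the two structures stand? The transition state is central in both members. And where does the step end? The reaction energy in electronic energy between the separate, relaxed molecules of the two sides at ωB97M-V/def2-TZVP//B3LYP-D3(BJ)/def2-SVP in the gas phase for the 4-(trifluoromethyl)phenyl member, 4.5 kcal/mol, and that for the fluoro member, 5.1 kcal/mol, are about the same.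

That leaves the charges, atom by atom. Silicon is the atom in transit: the charge on Si9 at the transition state of the 4-(trifluoromethyl)phenyl member, 0.73 e, and that at the transition state of the fluoro member, 0.74 e, are about the same. C7 carries the changed group, and there the charge on C7 at the transition state of the 4-(trifluoromethyl)phenyl member, -0.27 e, is more negative than that at the transition state of the fluoro member, 0.00 e. At C6, the atom at the other end of the chain, the charge on C6 at the transition state of the 4-(trifluoromethyl)phenyl member, -0.40 e, is more positive than that at the transition state of the fluoro member, -0.47 e. Does the charge on C6 go along with the barrier in this pair?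

In this pair the lower barrier in electronic energy above the reactant at its lowest located minimum at ωB97M-V/def2-TZVP//B3LYP-D3(BJ)/def2-SVP in the gas phase goes with the less negative charge on C6 at the transition state.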